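Let us stand at the board and look at the reacting atoms as drawn in `C1CCC([C:10]([CH:8]=[C:7]=[O:9])=[O:5])C1.C[C:3]#[CH:2]>>C[c:3]1[c:7](=[O:9])[cH:8][c:10](C2CCCC2)[o:5][cH:2]1`. C10 carries the cyclopentyl ring and the carbonyl oxygen O5. Its neighbour C8 bears one hydrogen and leads on to C7, the ketene carbon, which holds O9. On the alkyne, C3 carries the methyl group and C2 carries a hydrogen. As drawn, from left to right, this step is a [4+2] cycloaddition of an alpha-oxoketene with an alkyne to a 4H-pyran-4-one. Two bonds form, O5-C2 and C7-C3. O5-C10 and C8-C7 drop to single bonds, C2-C3 drops from a triple to a double bond, and C10-C8 rises to a double bond.

So we have one saddle point between these molecules and the ring. How high does it stand? And when one of us says "the barrier", which number is meant, given that one saddle point can be quoted in several kinds of energy?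

We start from a convention: unless something else is named, an energy here is an electronic energy at ωB97M-V/def2-TZVP on geometries from B3LYP-D3(BJ)/def2-SVP in the gas phase, and a barrier is counted from the separated molecules. On that footing, the step carries a 25.8 kcal/mol barrier in electronic energy above the separated molecules at ωB97M-V/def2-TZVP//B3LYP-D3(BJ)/def2-SVP in the gas phase.

Now we walk through the kinds of energy, one at a time. Zero-point energy is the energy of vibration that every molecule retains even in its lowest state. With that term included, the calculation has a 27.1 kcal/mol barrier in electronic energy with zero-point energy above the separated molecules at ωB97M-V/def2-TZVP//B3LYP-D3(BJ)/def2-SVP in the gas phase. As a shift, going from electronic energy to electronic energy with zero-point energy at B3LYP-D3(BJ)/def2-SVP in the gas phase raises the barrier, counted from the separated molecules, by 1.3 kcal/mol.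

What does enthalpy do to the picture? Here the saddle point stands at a 26.6 kcal/mol barrier in enthalpy above the separated molecules at ωB97M-V/def2-TZVP//B3LYP-D3(BJ)/def2-SVP in the gas phase. Put as a shift, going from electronic energy to enthalpy at B3LYP-D3(BJ)/def2-SVP in the gas phase moves the barrier, counted from the separated molecules, by 0.8 kcal/mol, which counts as about the same.

Free energy is the next column on the board. The harmonic treatment gives a 38.2 kcal/mol barrier in free energy (harmonic, 1 atm) above the separated molecules at ωB97M-V/def2-TZVP//B3LYP-D3(BJ)/def2-SVP in the gas phase. On the same comparison, going from electronic energy to free energy (harmonic, 1 atm) at B3LYP-D3(BJ)/def2-SVP in the gas phase raises the barrier, counted from the separated molecules, by 12.4 kcal/mol.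

What happens when we treat the low modes differently? The step then carries a 38.8 kcal/mol barrier in free energy (low modes after Grimme, 1 atm) above the separated molecules at ωB97M-V/def2-TZVP//B3LYP-D3(BJ)/def2-SVP in the gas phase.

And the standard state? Changing it in the harmonic treatment gives a 36.3 kcal/mol barrier in free energy (harmonic, 1 M) above the separated molecules at ωB97M-V/def2-TZVP//B3LYP-D3(BJ)/def2-SVP in the gas phase. Changing it with the low modes treated as before gives a 36.9 kcal/mol barrier in free energy (low modes after Grimme, 1 M) above the separated molecules at ωB97M-V/def2-TZVP//B3LYP-D3(BJ)/def2-SVP in the gas phase.

Where does the step lead? The path ends with a reaction energy in electronic energy between the minima at the two ends of the path at ωB97M-V/def2-TZVP//B3LYP-D3(BJ)/def2-SVP in the gas phase that comes to -53.3 kcal/mol. We also have a reaction energy in electronic energy between the minima at the two ends of the path at B3LYP-D3(BJ)/def2-SVP in the gas phase that comes to -58.2 kcal/mol.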